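You asked: how high is the barrier of this step, when so many different numbers can be quoted for one saddle point?

Let us begin with the drawing: `C/[C:6]([CH3:4])=[C:2](\c1ccco1)[CH:7]=[O:3]>>C[C:6](=[CH2:4])/[C:2](c1ccco1)=[CH:7]\[OH:3]`. C2 carries a furan ring and the aldehyde carbon C7, whose oxygen is O3. C2 is also double-bonded to C6. C6 carries two methyl groups, and one of them is C4, the carbon that holds H4. Reading across the arrow, H4-C4 breaks and H4-O3 forms. Along the chain, C4-C6 rises to a double bond, C6-C2 drops to a single bond, C2-C7 rises to a double bond and C7-O3 drops to a single bond.

The step drawn here, read from left to right, is a [1,5] sigmatropic shift of hydrogen from a methyl group, cis to the carbonyl group, to the oxygen of an enone or enal, giving a dienol.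

What could one say before any calculation? The forecaster reasoned that a carbon-hydrogen bond on a methyl group had to be broken, and mistook that methyl, which is allylic, for an unactivated one. It reasoned that the hydrogen had to travel a considerable distance to oxygen. It thought the furan ring and the extra methyl group would not substantially stabilize the migrating hydrogen. The forecaster judged that turning a carbonyl into an enol would normally cost energy. It expected the extended conjugation of the product to recover part of that cost, but it thought the step would stay uphill.

Now we fix what a number is to mean. The level is ωB97M-V/def2-TZVP//B3LYP-D3(BJ)/def2-SVP in the gas phase, the energies are given in electronic energy and a barrier is counted from the reactant at its lowest located minimum, unless something else is named.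

So how high is the saddle point? The calculation gives a 28.3 kcal/mol barrier above the reactant at its lowest located minimum, in electronic energy at ωB97M-V/def2-TZVP//B3LYP-D3(BJ)/def2-SVP in the gas phase. The blind forecast of 33.0 kcal/mol for the barrier in electronic energy above the reactant at its lowest located minimum at ωB97M-V/def2-TZVP//B3LYP-D3(BJ)/def2-SVP in the gas phase proved 4.7 kcal/mol too high.

That is one value among several, so let us walk through the kinds of energy, starting from this bare electronic one. Zero-point energy is the vibrational energy that a molecule retains even in its lowest vibrational state. With that term included, the climb comes out as a 26.0 kcal/mol barrier above the reactant at its lowest located minimum, in electronic energy with zero-point energy at ωB97M-V/def2-TZVP//B3LYP-D3(BJ)/def2-SVP in the gas phase. Enthalpy is the next stop, where the calculation arrives at a 25.2 kcal/mol barrier above the reactant at its lowest located minimum, in enthalpy at ωB97M-V/def2-TZVP//B3LYP-D3(BJ)/def2-SVP in the gas phase. Free energy comes next, with a 27.2 kcal/mol barrier above the reactant at its lowest located minimum, in free energy (harmonic, 1 atm) at ωB97M-V/def2-TZVP//B3LYP-D3(BJ)/def2-SVP in the gas phase. The treatment of low modes is a further choice, and it brings a 26.9 kcal/mol barrier above the reactant at its lowest located minimum, in free energy (low modes after Grimme, 1 atm) at ωB97M-V/def2-TZVP//B3LYP-D3(BJ)/def2-SVP in the gas phase. The standard state is the remaining choice, and there the harmonic treatment stands at a 27.2 kcal/mol barrier above the reactant at its lowest located minimum, in free energy (harmonic, 1 M) at ωB97M-V/def2-TZVP//B3LYP-D3(BJ)/def2-SVP in the gas phase.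

Then there is the level of theory, with the geometries left untouched. Going through them, level after level on the same structures (the saddle point and the minima on both sides, from B3LYP-D3(BJ)/def2-SVP), the barrier in electronic energy above the reactant at its lowest located minimum in the gas phase reads 25.0 kcal/mol at B3LYP-D3(BJ)/def2-SVP, 27.7 kcal/mol at M06-2X/def2-TZVP, 23.3 kcal/mol at PBE0-D3(BJ)/def2-SVP, 28.4 kcal/mol at ωB97X-D/6-311+G(d,p) and 28.3 kcal/mol at ωB97M-V/def2-TZVP.

Finally, where does the step lead? The step ends with a 6.5 kcal/mol reaction energy between the minima at the two ends of the path, in electronic energy at ωB97M-V/def2-TZVP//B3LYP-D3(BJ)/def2-SVP in the gas phase. The step also has a 6.6 kcal/mol reaction energy between the reactant and the product, each at its lowest located minimum, in electronic energy at ωB97M-V/def2-TZVP//B3LYP-D3(BJ)/def2-SVP in the gas phase. The blind forecast of 4.0 kcal/mol for the reaction energy in electronic energy between the reactant and the product, each at its lowest located minimum at ωB97M-V/def2-TZVP//B3LYP-D3(BJ)/def2-SVP in the gas phase proved 2.6 kcal/mol too low.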